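`C[C:4]#[N+:7][S-:5].C[C:6](C)=[CH:3]C=O>>C[C:4]1=[N:7][S:5][C@H:3](C=O)[C:6]1(C)C`

`C[C:4]#[N+:7][S-:5].CCO[CH:3]=[C:6](C)C>>CCO[C@@H:3]1[S:5][N:7]=[C:4](C)[C:6]1(C)C`

The two reactions drawn here belong to one class: read from left to right, each is a 1,3-dipolar cycloaddition of a nitrile sulfide to an alkene.

One change separates the two: C3 carries a formyl group in the formyl member and an ethoxy group in the ethoxy member. Everything else in the drawings is shared. The dipole is the same molecule in both, a nitrile sulfide: a methyl group on C4, C4 triple-bonded to N7, N7 bonded to S5, with the plus charge drawn on N7 and the minus charge on S5. In the alkene partner, C6 carries two methyl groups and is double-bonded to C3, and C3 carries one hydrogen and the varied group. Note for later: the formyl group attaches to C3 through its carbon, the ethoxy group through its oxygen. Two bonds form in each reaction, C4-C6 and S5-C3. No bond breaks as drawn. C6-C3 drops to a single bond, and C4-N7 is drawn double in the product. The varied group sits directly on C3, an atom that gains a bond. Each product is a neutral five-membered ring running C3, S5, N7, C4, C6, with a methyl group on C4, two methyl groups on C6, and on C3 a hydrogen and the formyl or ethoxy group.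

Gaps of 1.0 kcal/mol or less are left uncalled; the barriers are given in electronic energy, all of them at B3LYP-D3(BJ)/def2-SVP; the zero of both barriers is the separated molecules; the geometries come from the gas phase for both media.

In the gas phase the barrier is 5.8 kcal/mol for the formyl member and 5.3 kcal/mol for the ethoxy member; with 0.5 kcal/mol between the two, the barriers are too close to call.

In a conductor-like polarizable continuum model of acetonitrile the calculation gives 9.5 kcal/mol for the formyl member and 8.3 kcal/mol for the ethoxy member; the gap is 1.2 kcal/mol, and the lower barrier is the ethoxy member's.

From the gas phase to the conductor-like model of acetonitrile the formyl member's barrier moves by +3.7 kcal/mol and the ethoxy member's by +3.0 kcal/mol; the ethoxy member's barrier less the formyl member's makes a gap of -0.5 kcal/mol before the change and of -1.2 kcal/mol after, a move of 0.7 kcal/mol.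

Among 522 counted pairs that 364 reactions of the class form, a single barrier moves by a median of 2.9 kcal/mol, the gap of a pair by a median of 0.6 kcal/mol, signs left aside; eight of ten gaps stay within 1.2 kcal/mol; the order that is called in the gas phase, in 284 pairs, stands in the conductor-like model of acetonitrile in 235, is turned round in 1 and is too close to call in 48; the count takes in this pair too.

Should a further pair of this class come up, what the gap is in the gas phase serves as the estimate in the conductor-like model of acetonitrile, and eight of ten stay within 1.2 kcal/mol of that; the barriers themselves move at least twice as far: 2.9 kcal/mol in the median against 0.6 kcal/mol; none of these numbers says how accurate the continuum model is.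

This pair's own move of the gap, 0.7 kcal/mol, lies within the 1.2 kcal/mol that covers eight cases of ten; in the gas phase the two are too close to call; in the conductor-like model of acetonitrile the ethoxy member has the lower barrier.

How often such an estimate holds was counted on some computed cases of the class; for further cases it may hold less often.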